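A: Begin with the drawing: `CC/[C:5](=[N:9]\C(F)(F)F)[N:8](C)[C:2](C)=O>>CC/[C:5]([N:9](C(F)(F)F)[C:2](C)=O)=[N:8]\C`. The acetyl group sits on N8, which also carries a methyl group. C5 carries an ethyl group, is bonded to N8 and is double-bonded to N9. On N9 stands the trifluoromethyl group.

B: And the partner?

A: `CCC/[N:9]=[C:5](\CC)[N:8](C)[C:2](C)=O`, the same skeleton with a propyl group on N9.

B: Where does that group stand relative to the reacting atoms?

A: Directly on an atom that gains a bond. C2-N9 forms and C2-N8 breaks. The acetyl group passes from N8 to N9. N8-C5 rises to a double bond and C5-N9 drops to a single bond.

B: What would one expect from the structures alone?

A: The forecaster reasoned that three fluorines would pull electron density away from N9. It reasoned that N9 would then be a much weaker nucleophile and that the forming bond would give less help at the transition state. The forecaster expected a product with both groups on one nitrogen to be destabilized as well. The forecaster concluded that both effects would push the barrier up for the trifluoromethyl member and leave the propyl member with the lower barrier. It guessed a size for the gap as well. Unless the sentence names something else, read every energy as electronic energy at ωB97M-V/def2-TZVP on geometries from B3LYP-D3(BJ)/def2-SVP in the gas phase and every barrier as measured from the reactant at its lowest located minimum. On the direction, the blind forecast that the propyl member would have the lower barrier holds: the barrier in electronic energy above the reactant at its lowest located minimum at ωB97M-V/def2-TZVP//B3LYP-D3(BJ)/def2-SVP in the gas phase for the propyl member, 30.6 kcal/mol, is lower than that for the trifluoromethyl member, 32.5 kcal/mol. The size of the gap: the blind forecast of 8.0 kcal/mol for the gap by which the propyl member would lie below the other, both barriers taken in electronic energy above the reactant at its lowest located minimum at ωB97M-V/def2-TZVP//B3LYP-D3(BJ)/def2-SVP in the gas phase, came out 6.1 kcal/mol too large.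

B: And the barrier difference itself?

A: In the calculation, the barrier in electronic energy above the reactant at its lowest located minimum at ωB97M-V/def2-TZVP//B3LYP-D3(BJ)/def2-SVP in the gas phase of the propyl member lies 1.9 kcal/mol below that of the trifluoromethyl member.

B: Now the transition states. The group stands on N9. Which bond do we ask about next?

A: The forming one, C2-N9. C2-N9 at the transition state of the propyl member, 1.72 Å, is shorter than that bond at the transition state of the trifluoromethyl member, 1.78 Å. Bond orders are Wiberg bond orders in the IAO basis, at B3LYP-D3(BJ)/def2-SVP. On how far that bond has come, the share of its change in bond order that C2-N9 has made at the transition state of the propyl member, 52%, is smaller than that at the transition state of the trifluoromethyl member, 61%.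

B: And the breaking bond, C2-N8?

A: For its length, C2-N8 at the transition state of the trifluoromethyl member, 1.84 Å, is longer than that bond at the transition state of the propyl member, 1.70 Å. For its progress, the share of its change in bond order that C2-N8 has made at the transition state of the propyl member, 47%, is smaller than that at the transition state of the trifluoromethyl member, 57%.

B: How do the two bonds stand inside each member?

A: C2-N9 at the transition state of the trifluoromethyl member, 1.78 Å, is shorter than C2-N8, 1.84 Å, and at the transition state of the trifluoromethyl member, C2-N9 and C2-N8 are about equally far along. Turning to the propyl member, C2-N9 at the transition state of the propyl member, 1.72 Å, and C2-N8, 1.70 Å, are about the same, and C2-N9 and C2-N8 are about equally far along at the transition state of the propyl member.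

B: And the place of the saddle point on the path?

A: The transition state is central in both members.

B: Where does the step end?

A: At two products, `CC/[C:5](=[N:8]\C)[N:9]([C:2](C)=O)C(F)(F)F` and `CCC[N:9]([C:2](C)=O)/[C:5](CC)=[N:8]/C`. In both, N9 carries the acetyl group, while N8 keeps its methyl group and is double-bonded to C5. For these two ends, the reaction energy in electronic energy between the reactant and the product, each at its lowest located minimum at ωB97M-V/def2-TZVP//B3LYP-D3(BJ)/def2-SVP in the gas phase for the propyl member, -1.0 kcal/mol, is lower than that for the trifluoromethyl member, 9.5 kcal/mol.

B: And the C2-N8 distance at the transition state beside the barrier?

A: In this pair the lower barrier in electronic energy above the reactant at its lowest located minimum at ωB97M-V/def2-TZVP//B3LYP-D3(BJ)/def2-SVP in the gas phase goes with the shorter C2-N8 distance at the transition state.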